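Student: How close can one get to the saddle point of this fragmentation from the drawn structures alone?

Let us begin with what the forecaster could see, and what not. It saw the drawn structures, the bonds that change, the method and the medium; it saw no number from the calculation. The reaction is `[H]/N=[CH:9]\[CH2:5][C:7](=O)[C:8](=C)C>>O=[C:7]=[CH2:5].[H]/N=[CH:9]\[C:8](=C)C`. The reactant is `[H]/N=[CH:9]\[CH2:5][C:7](=O)[C:8](=C)C`. In it the methylene carbon C5 is bonded to the imine carbon C9 on one side and to the carbonyl carbon C7 on the other, and C7 carries the isopropenyl carbon C8. On the product side stand two molecules, `O=[C:7]=[CH2:5]` and `[H]/N=[CH:9]\[C:8](=C)C`. Comparing the two sides, C8-C9 forms, C5-C9 breaks and C7-C8 breaks, while C5-C7 rises to a double bond. The four reacting atoms C5, C7, C8 and C9 form a ring of four atoms at the transition state.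

Now the reasoning. The forecaster reasoned that a four-centre shift is geometrically and orbitally awkward, so that the barrier should be high. It thought the methyl group on C8 would steady some positive character there, and that the imine would take up negative character at C9. The forecaster judged that this help should take something off the barrier but should leave it high. It expected the reaction to cost energy, since one molecule becomes two and one of them is a cumulene of high energy. The forecaster concluded that the transition state should therefore look like the products and be late. For the geometry it expected C5-C9 to be stretched substantially, and it expected the new C8-C9 contact to be long still.

The RGD1 data set reports no path followed from this saddle point at a DFT level; it assigned the saddle point to this reaction with a trained classifier. The saddle point and the energies are the set's: electronic energies at B3LYP-D3/TZVP in the gas phase, each side as the set optimised it, each molecule on its own. Ours, at B3LYP-D3(BJ)/def2-SVP on the set's geometries, are the bond orders (Wiberg, IAO basis) and the IAO charges.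

Take the geometry of the four-membered ring as the opening question. For the new bond the optimised saddle point has C8-C9 measuring 1.92 Å at the transition state. On that distance, the forecast of 2.10 Å for C8-C9 is 0.18 Å longer than the calculated value. The bond between the methylene carbon and the imine carbon comes next, and the structure shows C5-C9 measuring 2.48 Å. The forecast of 2.20 Å for C5-C9 is 0.28 Å shorter than the calculated value. The third side of the ring is C7-C8 measuring 1.67 Å.

Lengths are one view; bond orders give each bond's share of its change. On the breaking bonds: C5-C9 has made 82% of its change in bond order, and C7-C8 has made 27% of its change in bond order. For the forming bond, C8-C9 has made 44% of its change in bond order. The bond that becomes the carbon-carbon double bond of the ketene appears as C5-C7 with a bond order of 1.42. Over the ring as a whole, the three forming and breaking bonds have made 51% of their change in bond order on average, and the analysis assigns a synchronicity of 0.70 at the transition state. As to where the saddle point stands between the two sides, the blind forecast that the transition state would be late does not hold: the transition state is central.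

The energies remain. Between the reactant and the two products the calculation finds a reaction energy of 19.8 kcal/mol. For the back reaction there is a reverse barrier of 66.2 kcal/mol above the separate products. In the forward direction the saddle point means an 85.9 kcal/mol barrier above the reactant. Concerning this height, the blind forecast of 60.0 kcal/mol for the barrier lies 25.9 kcal/mol under the calculated value.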